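In `C[C:3]1=[CH:6][CH:4]=[CH:8]C1.O=[N+]([O-])[CH:7]=[CH2:2]>>C[C@:3]12C[C@H:8]([CH:4]=[CH:6]1)[C@@H:7]([N+](=O)[O-])[CH2:2]2` the bonds that have to be made are C3-C2 and C8-C7, and no bond breaks outright. The step drawn here, read from left to right, is a Diels-Alder reaction. The left-hand partner is methylcyclopentadiene, a five-membered carbon ring with the double bonds C3-C6 and C4-C8 joined through the single bond C6-C4. C3 and C8, the two ends of that diene, are also linked on the other side of the ring by a methylene carbon. C3 carries a methyl group and no hydrogen, while C8, C6 and C4 carry one hydrogen each. The other partner is nitroethylene, a two-carbon alkene: C7 carries the nitro group and one hydrogen, and C2 is a methylene end with two hydrogens. As drawn, C3 bonds to C2, the methylene end, and C8 bonds to C7, the carbon with the nitro group. C2-C7 drops to a single bond. C3-C6 and C4-C8 each drop to a single bond, and C6-C4 rises to a double bond, the one alkene left in the product. At the saddle point the six reacting atoms C3, C6, C4, C8, C7 and C2 form a ring, and this transition state is the exo one. The product is a bridged bicycle: a new two-carbon link, C2 and C7, spans C3 and C8, and the old ring methylene stands as a one-carbon bridge between those same atoms. C3 is now a quaternary carbon bearing the methyl group, and C7 bears the nitro group next to C8. C3, C8 and C7 are stereocentres, each with the configuration drawn in the product. The geometries come from B3LYP-D3(BJ)/def2-SVP; the barriers, electronic energies in the gas phase, count from the separated molecules. From B3LYP/def2-SVP to B3LYP-D3(BJ)/def2-SVP this step's barrier goes from 14.6 kcal/mol to 4.9 kcal/mol: by -9.7 kcal/mol. For that change the class's median is -10.5 kcal/mol over 3,831 steps computed alike; eight of ten lie between -12.3 kcal/mol and -9.0 kcal/mol; this step lies inside that span. What to allow for on a next step of this class computed alike: 1.8 kcal/mol around the barrier at B3LYP/def2-SVP with the class's median added, as in eight of ten or more of these steps. Tried on this step: 4.1 kcal/mol expected, 4.9 kcal/mol found at B3LYP-D3(BJ)/def2-SVP: off by 0.8 kcal/mol, inside the allowance.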